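Which bonds have to be made and which broken in `CC(=O)[N-:1]/[N+:8](C)=[N:6]/C.c1cncc([C:9]#[CH:7])c1>>CC(=O)[N:1]1[N:8](C)[N:6](C)[C:9](c2cccnc2)=[CH:7]1`, starting from N6-C9 and N1-C7?

As drawn, from left to right, this step is a 1,3-dipolar cycloaddition of an azimine to an alkyne.

N6-C9 and N1-C7 are the two new bonds, and each joins a nitrogen of one molecule to a carbon of the other. Nothing has to break outright as drawn. N6-N8 drops to a single bond from the double bond of the left side, and C9-C7 is a triple bond on the left and a double bond on the right.

Now the molecules themselves. The molecule `C/[N:6]=[N+:8](\C)[N-:1]C(C)=O` is an open chain of three nitrogens. N1 at one end carries the formal negative charge and an acetyl group, whose carbonyl carbon is bonded directly to it. N8 in the middle carries the formal positive charge and a methyl group. N6 at the other end carries a methyl group as well.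

The partner `[CH:7]#[C:9]c1cccnc1` is a pyridine ring with an ethynyl group at position three: C9 is bonded to the ring carbon, and C7 at the outer end bears one hydrogen.

The product `CC(=O)[N:1]1[CH:7]=[C:9](c2cccnc2)[N:6](C)[N:8]1C` has a five-membered ring of N1, N8, N6, C9 and C7, and it carries no formal charges. As drawn, the acetyl-bearing N1 meets the hydrogen-bearing C7, and the methyl-bearing N6 meets C9, the carbon with the pyridine ring.

The geometries come from B3LYP-D3(BJ)/def2-SVP and stay the same at both levels; the comparison is of electronic energies in the gas phase; by reaction energy is meant the difference between the separate, relaxed molecules of the two sides. This step's reaction energy is -59.9 kcal/mol at B3LYP/def2-SVP and -68.9 kcal/mol at B3LYP-D3(BJ)/def2-SVP: a shift of -9.0 kcal/mol. Over 413 counted steps of this class, the median shift is -8.1 kcal/mol and eight of ten fall between -9.8 kcal/mol and -6.8 kcal/mol; this step is among those counted and lies inside that span. On a further step of the class, its reaction energy at B3LYP/def2-SVP less 8.1 kcal/mol stands for the one at B3LYP-D3(BJ)/def2-SVP, usually to within 1.7 kcal/mol, that span's farthest reach from its median; such a margin covers the move from one level to the other and says nothing of the error left at the second. This step by the rule: -59.9 kcal/mol less 8.1 kcal/mol comes to -68.0 kcal/mol; the calculation at B3LYP-D3(BJ)/def2-SVP has -68.9 kcal/mol, 0.9 kcal/mol away, inside the margin.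

How often such an estimate holds was counted on some computed cases of the class; for further cases it may hold less often.

On the same geometries the more reliable ωB97M-V/def2-TZVP gives this step a reaction energy of -66.6 kcal/mol.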